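`CC[C:2](C)=[N+:1]=[N-:9].FC(F)(F)OC[C:6]#[CH:4]`

As drawn for the trifluoromethoxy member, the diazo carbon C2 carries an ethyl and a methyl group, the alkyne end C4 carries a hydrogen, and the internal alkyne carbon C6 carries a methylene group: `CC[C:2](C)=[N+:1]=[N-:9].FC(F)(F)OC[C:6]#[CH:4]>>CC[C@:2]1(C)[N:1]=[N:9][C:6](COC(F)(F)F)=[CH:4]1`. The trifluoromethoxy group stands on that methylene. The partner of the trifluoromethyl member, `[CH:4]#[C:6]CC(F)(F)F`, has the trifluoromethyl group in the same place. The varied group therefore sits on neither reacting carbon, nor on an atom that gains a bond; one saturated carbon separates it from C6. Two bonds form, C2-C4 at the alkyne end and N9-C6 at the carbon bearing the methylene. The drawn product is a five-membered ring of C2, N1, N9, C6 and C4.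

The forecaster reasoned that a group pulling electron density out of the triple bond should lower the barrier for this diazo partner. It expected both groups to act by induction through the methylene alone. It reasoned that the trifluoromethyl group would pull marginally harder, on the mistaken premise that the oxygen lone pairs of the trifluoromethoxy group would offset part of that pull, when in fact the saturated methylene keeps them out of conjugation with the triple bond. It thought the methylene would damp the difference severely. The forecaster concluded that the two barriers would be essentially the same and that the trifluoromethyl member would be very slightly lower.

What follows is electronic energy at ωB97M-V/def2-TZVP on geometries from B3LYP-D3(BJ)/def2-SVP in the gas phase, with each barrier counted from the separated molecules, wherever nothing else is named. As for the two barriers, the blind forecast that the two barriers would come out about the same does not hold: the barrier in electronic energy above the separated molecules at ωB97M-V/def2-TZVP//B3LYP-D3(BJ)/def2-SVP in the gas phase for the trifluoromethyl member, 10.3 kcal/mol, is higher than that for the trifluoromethoxy member, 8.2 kcal/mol. On the size of their separation, the blind forecast of 0.4 kcal/mol for the gap between the two barriers in electronic energy above the separated molecules at ωB97M-V/def2-TZVP//B3LYP-D3(BJ)/def2-SVP in the gas phase came out 1.7 kcal/mol too small. In the calculation, the barrier in electronic energy above the separated molecules at ωB97M-V/def2-TZVP//B3LYP-D3(BJ)/def2-SVP in the gas phase of the trifluoromethyl member lies 2.1 kcal/mol above that of the trifluoromethoxy member.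

Each transition state has its reacting atoms in a ring of five atoms. The bond to ask about is N9-C6, at the carbon nearest the varied group, and then C2-C4. The bond orders are of Wiberg's kind, in the IAO basis, at B3LYP-D3(BJ)/def2-SVP. The transition state is early in both members. The two members are about the same in the mean share of their change in bond order that the two forming bonds have made, the share of its change in bond order that C2-C4 has made, the share of its change in bond order that N9-C6 has made and the synchronicity, all at the transition state.

The step ends in `CC[C@@]1(C)C=C(COC(F)(F)F)N=N1` for one member and `CC[C@@]1(C)C=C(CC(F)(F)F)N=N1` for the other. For these ends of the path, the reaction energy in electronic energy between the separate, relaxed molecules of the two sides at ωB97M-V/def2-TZVP//B3LYP-D3(BJ)/def2-SVP in the gas phase for the trifluoromethyl member, -62.0 kcal/mol, is higher than that for the trifluoromethoxy member, -63.3 kcal/mol. For the method that supplied the geometries, the barrier in electronic energy above the separated molecules at B3LYP-D3(BJ)/def2-SVP in the gas phase for the trifluoromethyl member, 7.4 kcal/mol, is higher than that for the trifluoromethoxy member, 5.1 kcal/mol.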